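Given `Clc1ccc([N:7]=[N+:4]=[N-:1])cc1` and `C[C:6]#[C:3]c1cccnc1`, which end of the azide bonds to which end of the triple bond?

I start with the drawings. The azide has three nitrogens in a row. N7 carries the chlorine-bearing benzene ring, N4 stands in the middle, and N1 is the bare terminal atom. The alkyne offers two carbons. C6 carries the methyl group and C3 carries the pyridine ring. Each end of the azide needs one alkyne carbon, and there are exactly two ways to pair them.

Path 1 joins N7 to C6 and N1 to C3, and it ends at `C[c:6]1[n:7](-c2ccc(Cl)cc2)[n:4][n:1][c:3]1-c1cccnc1`. Path 2 joins N7 to C3 and N1 to C6, and it ends at `C[c:6]1[n:1][n:4][n:7](-c2ccc(Cl)cc2)[c:3]1-c1cccnc1`. Two bonds form on each path, and no bond is drawn as breaking. I keep the atoms straight: in both products N4 stays between N7 and N1, and C3 stays bonded to C6. Each product holds a ring of five atoms. The difference lies in the neighbours. The carbon beside the ring-bearing nitrogen N7 carries the methyl group in the product of path 1 and the pyridine ring in the product of path 2.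

Three questions are open. How far have the new bonds come at each transition state? How high is each barrier? What separates the two transition states?

I begin with the bonds. By bond order is meant the Wiberg bond order in the IAO basis, by charge the IAO charge, at B3LYP-D3(BJ)/def2-SVP. I start with path 1, where the reacting atoms form a ring of five atoms at the transition state. N7-C6 has made 19% of its change in bond order at the transition state of path 1, and N1-C3 has made 24% of its change in bond order. Now path 2, with its own pairing of atoms. N7-C3 has made 18% of its change in bond order at the transition state of path 2, and N1-C6 has made 26% of its change in bond order.

Now the heights. Energies are given in electronic energy at ωB97M-V/def2-TZVP//B3LYP-D3(BJ)/def2-SVP in the gas phase and a barrier is counted from the separated molecules, unless something else is named. For the two transition states, going from path 1 to path 2 lowers the barrier in electronic energy above the separated molecules at ωB97M-V/def2-TZVP//B3LYP-D3(BJ)/def2-SVP in the gas phase by 1.6 kcal/mol, from 21.1 kcal/mol to 19.5 kcal/mol. That settles the second question. Path 2 is favoured over path 1, of the paths computed.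

What separates the two transition states? I take it one question at a time. Where do they stand along their paths? The transition state is early in both paths. How do the two new bonds of path 1 compare? N1-C3 and N7-C6 are about equally far along at the transition state of path 1. What about the charges on the two azide ends? The two paths are about the same in the charge on N7 and the charge on N1, all at the transition state. The alkyne carbons come next, and here I read each path on its own. Path 1 has 0.01 e on C6 at the transition state of path 1 and -0.07 e on C3. Path 2 has -0.04 e on C3 at the transition state of path 2 and -0.02 e on C6.

Now I leave the transition states and go to the two ends of the reaction. For the two products, the reaction energy in electronic energy between the separate, relaxed molecules of the two sides at ωB97M-V/def2-TZVP//B3LYP-D3(BJ)/def2-SVP in the gas phase on path 1, -70.6 kcal/mol, is lower than that on path 2, -69.5 kcal/mol.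

One view remains, from the method that produced the geometries: the barrier in electronic energy above the separated molecules at B3LYP-D3(BJ)/def2-SVP in the gas phase on path 1, 15.5 kcal/mol, is higher than that on path 2, 13.4 kcal/mol.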